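In `C[C:6]1=[CH:10][C@H:9]2[C:2](=O)[O:4][C@@H:3]1[C:8](C=O)=[C:1]2C>>C[c:6]1[cH:10][cH:9][c:1](C)[c:8](C=O)[cH:3]1.O=[C:2]=[O:4]`, the reacting atoms C9 and C3 each carry one hydrogen; C9 is bonded to the carbonyl carbon C2, C3 to the ring oxygen O4, and C2 and O4 are joined to each other. Next to C9 stands C1, which bears a methyl group, and next to C3 stands C8, which bears a formyl group; C1 and C8 are joined by a double bond. C6, also next to C3, bears another methyl group and is double-bonded to C10, which carries one hydrogen and is bonded to C9.

The step drawn here, read from left to right, is a retro-Diels-Alder loss of carbon dioxide from the bicyclic adduct of a 2-pyrone and an alkyne.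

The reactant holds a six-membered carbon ring spanned by the two-atom bridge of a cyclic ester. On the product side stand two molecules: a benzene ring that carries a formyl group and two methyl groups, and carbon dioxide. Between the labelled atoms, no new bond appears. C9-C2 breaks and C3-O4 breaks, and O4-C2 rises to a double bond in carbon dioxide. C9-C10, C9-C1, C6-C3 and C3-C8 gain double-bond character in the benzene ring. C10-C6 and C1-C8, drawn double in the reactant, are bonds of that same ring on the product side.

The energies are electronic, in the gas phase; a reaction energy is the difference between the separate, relaxed molecules of the two sides; one set of geometries, optimised at B3LYP-D3(BJ)/def2-SVP, serves both levels. From B3LYP/def2-SVP to B3LYP-D3(BJ)/def2-SVP this step's reaction energy goes from -47.7 kcal/mol to -42.2 kcal/mol: a shift of +5.5 kcal/mol. Over 367 counted steps of this class, the shift has its median at +5.7 kcal/mol; +5.4 kcal/mol to +6.4 kcal/mol holds eight of ten; this step is among those counted and lies inside that span. With a further step of this class in hand, add 5.7 kcal/mol to its reaction energy at B3LYP/def2-SVP to estimate the one at B3LYP-D3(BJ)/def2-SVP; the margin is 0.7 kcal/mol, as far as that span reaches from the median; that margin is on the change of level alone. For this step the rule yields -47.7 kcal/mol plus 5.7 kcal/mol, that is -42.0 kcal/mol, against -42.2 kcal/mol at B3LYP-D3(BJ)/def2-SVP; 0.2 kcal/mol apart, inside the margin.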